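Notes on this one. Read the drawing first: `CO[c:8]1o[cH:5][cH:7][cH:6]1.COCC[CH:1]=[O:4]>>COCC[C@H:1]1[C@@H:5]2O[C@@:8](OC)([CH:6]=[CH:7]2)[O:4]1`. C8 carries the methoxy group and sits next to the ring oxygen. C5 is the other carbon beside that oxygen and carries a hydrogen. C1 carries a hydrogen and the methoxyethyl chain, and O4 is double-bonded to it. Two bonds form, C5-C1 and C8-O4. C5-C7 drops to a single bond, C6-C8 drops to a single bond, C1-O4 drops to a single bond, and C7-C6 rises to a double bond. The transition state is endo, with the reacting atoms in a ring of six.

As drawn, from left to right, this step is a hetero-Diels-Alder reaction of a diene with a heterodienophile.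

The forecaster reasoned that the methoxy group on C8 would raise the electron density of the diene. It reasoned that the aldehyde would be a modest electrophile with no catalyst present. It expected that to keep the barrier up. For the overall energy the forecaster thought the ring would give up some stabilization and the bicyclic product would pay a price. It expected the three oxygens on C8 to pay that back and more, so the step should end downhill.

Convention for these notes: the level is ωB97M-V/def2-TZVP//B3LYP-D3(BJ)/def2-SVP in the gas phase, the energies are given in electronic energy and a barrier is counted from the separated molecules, unless something else is named. Starting from bare electronic energy, the calculation gives a 17.0 kcal/mol barrier in electronic energy above the separated molecules at ωB97M-V/def2-TZVP//B3LYP-D3(BJ)/def2-SVP in the gas phase. As to the climb, the blind forecast of 24.0 kcal/mol for the barrier in electronic energy above the separated molecules at ωB97M-V/def2-TZVP//B3LYP-D3(BJ)/def2-SVP in the gas phase proved 7.0 kcal/mol too high.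

Now up the ladder of energy kinds. Zero-point energy comes next, with an 18.9 kcal/mol barrier in electronic energy with zero-point energy above the separated molecules at ωB97M-V/def2-TZVP//B3LYP-D3(BJ)/def2-SVP in the gas phase. Enthalpy shows an 18.1 kcal/mol barrier in enthalpy above the separated molecules at ωB97M-V/def2-TZVP//B3LYP-D3(BJ)/def2-SVP in the gas phase. Free energy is the next rung, with a 32.3 kcal/mol barrier in free energy (harmonic, 1 atm) above the separated molecules at ωB97M-V/def2-TZVP//B3LYP-D3(BJ)/def2-SVP in the gas phase. The low-mode treatment after Grimme gives each vibration an entropy between that of a harmonic oscillator and that of a free rotor, closer to the rotor the softer the vibration, while zero-point energy and enthalpy stay harmonic. That treatment leaves a 32.9 kcal/mol barrier in free energy (low modes after Grimme, 1 atm) above the separated molecules at ωB97M-V/def2-TZVP//B3LYP-D3(BJ)/def2-SVP in the gas phase. Changing the standard state gives a 30.4 kcal/mol barrier in free energy (harmonic, 1 M) above the separated molecules at ωB97M-V/def2-TZVP//B3LYP-D3(BJ)/def2-SVP in the gas phase for the harmonic case and a 31.1 kcal/mol barrier in free energy (low modes after Grimme, 1 M) above the separated molecules at ωB97M-V/def2-TZVP//B3LYP-D3(BJ)/def2-SVP in the gas phase for the low-mode case.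

So far the zero has been the separated molecules. The complex of the two partners is the other zero. From it the calculation has a 21.4 kcal/mol barrier in electronic energy above the complex of the two partners at ωB97M-V/def2-TZVP//B3LYP-D3(BJ)/def2-SVP in the gas phase. In free energy the same zero carries a 25.4 kcal/mol barrier in free energy (harmonic, 1 M) above the complex of the two partners at ωB97M-V/def2-TZVP//B3LYP-D3(BJ)/def2-SVP in the gas phase. Counted from the complex of the two partners the barrier in electronic energy at B3LYP-D3(BJ)/def2-SVP in the gas phase is 7.3 kcal/mol higher than counted from the separated molecules. One caution: in a basis of this size each partner borrows the other's basis functions once the two are close, which lowers the complex and the transition state by a few kcal/mol against the separated molecules (basis-set superposition).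

Now where the step leads. The step has a reaction energy of -5.5 kcal/mol in electronic energy between the separate, relaxed molecules of the two sides at ωB97M-V/def2-TZVP//B3LYP-D3(BJ)/def2-SVP in the gas phase. The blind forecast of -9.0 kcal/mol for the reaction energy in electronic energy between the separate, relaxed molecules of the two sides at ωB97M-V/def2-TZVP//B3LYP-D3(BJ)/def2-SVP in the gas phase proved 3.5 kcal/mol too low. The path ends with a reaction energy of 0.0 kcal/mol in electronic energy between the minima at the two ends of the path at ωB97M-V/def2-TZVP//B3LYP-D3(BJ)/def2-SVP in the gas phase. The geometry level has a reaction energy of 7.4 kcal/mol in electronic energy between the minima at the two ends of the path at B3LYP-D3(BJ)/def2-SVP in the gas phase.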